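I start with the drawing. `Clc1ccc([CH:2]=[N+:8]=[N-:4])cc1` carries a chlorinated benzene ring on C2. C2 also holds one hydrogen and is joined to N8, and N4 ends the chain. The partner is `CCOC[C:9]#[CH:3]`. Its C3 holds only a hydrogen. Its C9 holds the ethoxymethyl chain. The two ends of the triple bond differ, so the three-atom unit can land on them in two ways.

I write the fork down. One path is `Clc1ccc([CH:2]=[N+:8]=[N-:4])cc1.CCOC[C:9]#[CH:3]>>CCOC[C:9]1=[CH:3][N:4]=[N:8][C@H:2]1c1ccc(Cl)cc1`. There C2-C9 forms and N4-C3 forms, and the substituted carbon ends up bonded to carbon. The other path gives `CCOC[C:9]1=[CH:3][C@H:2](c2ccc(Cl)cc2)[N:8]=[N:4]1`. There C2-C3 forms and N4-C9 forms, and the substituted carbon ends up bonded to nitrogen. Both products hold a ring of five atoms, with N4 and N8 adjacent. On both paths C2-N8 drops to a single bond and C3-C9 drops from a triple to a double bond.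

Which way should it go from the structures alone? The forecaster reasoned that C2 would be the nucleophilic end of the dipole and N4 the electrophilic end. The forecaster thought that the chain on C9 would polarize the accepting orbital of the alkyne toward C3. That match should pair C2 with C3 and N4 with C9. The forecaster argued that the carbon-carbon bond would be the more advanced one at the saddle point. It reasoned that C2 against C9 would bring two substituents together at that bond. The forecaster expected that the substituted carbon at nitrogen path would have the lower barrier.

Energies are given in electronic energy at ωB97M-V/def2-TZVP//B3LYP-D3(BJ)/def2-SVP in the gas phase and a barrier is counted from the separated molecules, unless something else is named. On the two barriers: the blind forecast that the substituted carbon at nitrogen path would have the lower barrier does not hold: the barrier in electronic energy above the separated molecules at ωB97M-V/def2-TZVP//B3LYP-D3(BJ)/def2-SVP in the gas phase on the substituted carbon at carbon path, 14.0 kcal/mol, and that on the substituted carbon at nitrogen path, 14.7 kcal/mol, are about the same.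

Now I go to the saddle points and read the two forming bonds on each path. I fix one convention here: bond orders are Wiberg bond orders in the IAO basis and charges are IAO charges, at B3LYP-D3(BJ)/def2-SVP. At either transition state the reacting atoms form a ring of five atoms. I begin with the path that joins C2 to C9. Its saddle point shows C2-C9 at 2.25 Å and N4-C3 at 2.26 Å at the transition state of the substituted carbon at carbon path. At the transition state of the substituted carbon at carbon path, C2-C9 and N4-C3 are about equally far along. Now the path that joins C2 to C3. There I read C2-C3 at 2.22 Å and N4-C9 at 2.32 Å at the transition state of the substituted carbon at nitrogen path. Where do the two saddle points stand on their paths? The transition state is early in both paths.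

Back to energy. I weigh the two barriers against each other. The barrier in electronic energy above the separated molecules at ωB97M-V/def2-TZVP//B3LYP-D3(BJ)/def2-SVP in the gas phase of the substituted carbon at nitrogen path and that of the substituted carbon at carbon path lie 0.7 kcal/mol apart, which counts as about the same. The substituted carbon at carbon path and the substituted carbon at nitrogen path lie too close to name a winner.

What about the far side of the reaction? I compare the two products from the same starting molecules. The reaction energy in electronic energy between the separate, relaxed molecules of the two sides at ωB97M-V/def2-TZVP//B3LYP-D3(BJ)/def2-SVP in the gas phase on the substituted carbon at carbon path, -53.8 kcal/mol, and that on the substituted carbon at nitrogen path, -54.2 kcal/mol, are about the same.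

Next come the charges on the reacting atoms. The two paths are about the same in the charge on C2 and the charge on N4, all at the transition state. The two alkyne carbons remain to read. On one path the saddle point carries a charge of -0.08 e on C9 at the transition state of the substituted carbon at carbon path and a charge of -0.24 e on C3. On the other it carries a charge of -0.24 e on C3 at the transition state of the substituted carbon at nitrogen path and a charge of -0.07 e on C9.

I take one last look at the two barriers, and the barrier in electronic energy above the separated molecules at B3LYP-D3(BJ)/def2-SVP in the gas phase on the substituted carbon at nitrogen path, 11.3 kcal/mol, is higher than that on the substituted carbon at carbon path, 9.4 kcal/mol.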